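`COC[N:8]=[N+:3]=[N-:4].CCC[C:1](C)=[CH2:7]`

Start with what is drawn. N8 of the azide carries a methoxymethyl group, and N3 and N4 run on from it to the open end of the nitrogen chain. On the alkene, C1 bears a methyl and a propyl group, while C7 is a bare methylene end. The step as drawn is `COC[N:8]=[N+:3]=[N-:4].CCC[C:1](C)=[CH2:7]>>CCC[C@@:1]1(C)[N:8](COC)[N:3]=[N:4][CH2:7]1`. The step drawn here, read from left to right, is a 1,3-dipolar cycloaddition of an azide to an alkene. N8-C1 and N4-C7 are the two new bonds, and they close a five-membered ring.

From the structures the forecaster reasoned that the alkene was an ordinary hydrocarbon with no strong electronic activation. The forecaster argued that N8 with its methoxymethyl group would cost something on arriving at a carbon that already held two groups. It expected a barrier nudged upward for that reason. For the whole step, the forecaster reasoned that two strong sigma bonds would replace two weaker pi bonds, so the energy should clearly fall. It expected the remaining nitrogen-nitrogen double bond to be unstable and the substituents on C1 to add repulsion, which should trim that gain.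

Now for figures: the level is ωB97M-V/def2-TZVP//B3LYP-D3(BJ)/def2-SVP in the gas phase, the energies are given in electronic energy and a barrier is counted from the separated molecules, unless something else is named. The calculation gives a barrier of 20.6 kcal/mol at ωB97M-V/def2-TZVP//B3LYP-D3(BJ)/def2-SVP in the gas phase, in electronic energy, above the separated molecules. On the height of the climb, the blind forecast of 24.0 kcal/mol for the barrier in electronic energy above the separated molecules at ωB97M-V/def2-TZVP//B3LYP-D3(BJ)/def2-SVP in the gas phase was 3.4 kcal/mol too high.

That same saddle point can be quoted in other kinds of energy. Zero-point energy is the vibrational energy that every molecule keeps even in its lowest state. With that term included, the saddle point stands at a barrier of 21.4 kcal/mol at ωB97M-V/def2-TZVP//B3LYP-D3(BJ)/def2-SVP in the gas phase, in electronic energy with zero-point energy, above the separated molecules. Enthalpy comes next, with a barrier of 21.0 kcal/mol at ωB97M-V/def2-TZVP//B3LYP-D3(BJ)/def2-SVP in the gas phase, in enthalpy, above the separated molecules.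

Free energy is the kind a chemist planning a reaction tends to ask for. Here the computed figure is a barrier of 34.3 kcal/mol at ωB97M-V/def2-TZVP//B3LYP-D3(BJ)/def2-SVP in the gas phase, in free energy (harmonic, 1 atm), above the separated molecules. The barrier, counted from the separated molecules, rises by 13.7 kcal/mol when free energy (harmonic, 1 atm) takes the place of electronic energy at B3LYP-D3(BJ)/def2-SVP in the gas phase. With the low modes treated after Grimme, the saddle point sits at a barrier of 34.9 kcal/mol at ωB97M-V/def2-TZVP//B3LYP-D3(BJ)/def2-SVP in the gas phase, in free energy (low modes after Grimme, 1 atm), above the separated molecules. A change of standard state gives a barrier of 32.4 kcal/mol at ωB97M-V/def2-TZVP//B3LYP-D3(BJ)/def2-SVP in the gas phase, in free energy (harmonic, 1 M), above the separated molecules on the harmonic count, and a barrier of 33.0 kcal/mol at ωB97M-V/def2-TZVP//B3LYP-D3(BJ)/def2-SVP in the gas phase, in free energy (low modes after Grimme, 1 M), above the separated molecules with the Grimme low modes.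

That leaves the place where the step leads. The separated partners and product differ by a reaction energy of -32.4 kcal/mol at ωB97M-V/def2-TZVP//B3LYP-D3(BJ)/def2-SVP in the gas phase, in electronic energy, between the separate, relaxed molecules of the two sides. The blind forecast of -26.0 kcal/mol for the reaction energy in electronic energy between the separate, relaxed molecules of the two sides at ωB97M-V/def2-TZVP//B3LYP-D3(BJ)/def2-SVP in the gas phase was 6.4 kcal/mol too high. The path itself shows a reaction energy of -28.4 kcal/mol at ωB97M-V/def2-TZVP//B3LYP-D3(BJ)/def2-SVP in the gas phase, in electronic energy, between the minima at the two ends of the path. The geometry method gives a reaction energy of -24.3 kcal/mol at B3LYP-D3(BJ)/def2-SVP in the gas phase, in electronic energy, between the minima at the two ends of the path.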